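Which groups sit on the reacting atoms? Go round the ring of `CCC[n:9]1[n:5][n:6][c:7](C(F)(F)F)[n:1]1`. N9 carries the propyl group and C7 carries the trifluoromethyl group. N1, N5 and N6 carry no substituent. N1 stands between N9 and C7, and on the other side of the ring N5 and N6 link those two atoms. The ring has five members, four nitrogen atoms and one carbon atom.

What does the step do to this ring? The change as drawn is `CCC[n:9]1[n:5][n:6][c:7](C(F)(F)F)[n:1]1>>CCC[N-:9][N+:1]#[C:7]C(F)(F)F.[N:5]#[N:6]`. One reactant gives two products, and the ring opens at two places. C7-N6 breaks. N9-N5 breaks. The pair N5 and N6 leaves as `N#N`, a molecule of dinitrogen, and the bond between them is a triple bond in that product.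

What is left of the ring? `CCC[N-:9][N+:1]#[C:7]C(F)(F)F` is an open chain that runs from the propyl group to N9, then N1, then C7, then the trifluoromethyl group. The bond between C7 and N1 is drawn as a triple bond. N9 bears a formal negative charge and N1 a formal positive charge, and the reactant as drawn bears no formal charges.

Which atoms keep their neighbours? N1 does: it is bonded to N9 and C7 at both ends of the step. N9 and C7 each have three bonded neighbours in the reactant and two in the chain. Neither substituent takes part, and no bond inside the propyl group or the trifluoromethyl group changes. No hydrogen atom moves.

How high does the path reach between the ring and the two products? Each number in a solvent rests on single points at the gas-phase geometries, in electronic energy at B3LYP-D3(BJ)/def2-SVP, and is set against the gas phase; the barrier is counted from the minimum at the reactant end of the path; up to 0.5 kcal/mol counts as about the same. For this ring opening the calculation finds a barrier of 45.5 kcal/mol in the gas phase. In acetonitrile the conductor-like model raises the barrier by 3.7 kcal/mol and SMD raises it by 4.9 kcal/mol. In toluene the conductor-like model raises the barrier by 2.1 kcal/mol and SMD raises it by 2.9 kcal/mol. Of the two solvents in the conductor-like model, acetonitrile gives the higher barrier, by 1.6 kcal/mol.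

Charges are IAO charges. The labelled atoms are the ring atoms of `CCC[n:9]1[n:5][n:6][c:7](C(F)(F)F)[n:1]1` as drawn, N1, N5, N6, N9 and C7: at them C7-N6 and N9-N5 break, while C7-N1, N5-N6 and N1-N9 gain bond order. Signs aside, the labelled atoms bear 0.49 e less charge at the transition state than at the reactant end of the path. Take 100 steps computed alike whose labelled atoms bear over 0.10 e less charge, signs aside, at the transition state: acetonitrile in the conductor-like model lowers the barrier in 31 of them, leaves it about the same in 35 and raises it in 34; this step is among the 34 with the higher barrier; in SMD acetonitrile raises this step's barrier.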